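`CC(=O)OC[CH:1]=[O+:9][BH3-:7]`

C1, the reacting carbon, is an aldehyde carbon: it holds one hydrogen, a double bond to O9, and a methylene group whose oxygen carries an acetyl group. B7, the other reacting centre, holds three hydrogens, H7 among them, and is bonded to O9. The step as drawn is `CC(=O)OC[CH:1]=[O+:9][BH3-:7]>>CC(=O)OC[CH2:1][O:9][BH2:7]`. The step drawn here, read from left to right, is a hydride shift from boron to carbon in the Lewis adduct of a borane and a carbonyl compound. The reactant is this aldehyde with the borane on its carbonyl oxygen, drawn with a formal positive charge on O9 and a formal negative charge on B7. The product is an open chain with no formal charges: a two-carbon chain carrying the acetate oxygen at one end and O9 at the other, with O9 bonded to B7, which holds two hydrogens. On the product side H7-C1 is new and B7-H7 is gone. C1-O9 drops to a single bond, and C1 carries two hydrogens. Reaction energies are differences between the reactant and the product, each at its lowest located minimum; the energies are electronic, in the gas phase; one set of geometries, optimised at B3LYP-D3(BJ)/def2-SVP, serves both levels. The reaction energy of this step is -41.8 kcal/mol at B3LYP-D3(BJ)/def2-SVP, -40.7 kcal/mol at B3LYP-D3(BJ)/def2-TZVP, a shift of +1.1 kcal/mol. Over 253 counted steps of this class, the shift has a median of +1.1 kcal/mol, eight of ten from +0.3 kcal/mol to +1.5 kcal/mol; this step, one of those counted, lies inside that span. For a further step in this class, add 1.1 kcal/mol to the value at B3LYP-D3(BJ)/def2-SVP, and the result estimates its reaction energy at B3LYP-D3(BJ)/def2-TZVP, with a margin of 0.8 kcal/mol (how far the span above reaches from its median); what the margin covers is the shift's spread among the counted steps, not the error of either level. Worked on this step, -41.8 kcal/mol plus 1.1 kcal/mol makes -40.7 kcal/mol: the value at B3LYP-D3(BJ)/def2-TZVP, to the tenth.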